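A: Take the ring of `C[C:5]1=[C:6](c2cccc([N+](=O)[O-])c2)[CH2:8][S:3](=O)(=O)[CH2:2]1`. The C8-S3 and C2-S3 bonds break, and `O=S=O` leaves. C8-C6 rises to a double bond, C5-C2 rises to a double bond, and C6-C5 drops to a single bond, which gives the product `C=C(C)C(=C)c1cccc([N+](=O)[O-])c1`.

B: So a five-membered ring gives up its sulfur dioxide and opens to a chain of carbons. How high is the saddle point of that step? And can one number say it, or does the answer depend on the kind of energy we quote?

A: One convention for everything below: energies are given in electronic energy at ωB97M-V/def2-TZVP//B3LYP-D3(BJ)/def2-SVP in the gas phase, unless something else is named, and a barrier is counted from the reactant at its lowest located minimum. On that footing the step has a 34.7 kcal/mol barrier in electronic energy above the reactant at its lowest located minimum at ωB97M-V/def2-TZVP//B3LYP-D3(BJ)/def2-SVP in the gas phase.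

B: That is the bare electronic number, with the nuclei treated as motionless. What does the vibrational ground state do to it?

A: With the zero-point term included, the calculation has a 32.6 kcal/mol barrier in electronic energy with zero-point energy above the reactant at its lowest located minimum at ωB97M-V/def2-TZVP//B3LYP-D3(BJ)/def2-SVP in the gas phase. The correction comes from the frequencies, and going from electronic energy to electronic energy with zero-point energy at B3LYP-D3(BJ)/def2-SVP in the gas phase lowers the barrier, counted from the reactant at its lowest located minimum, by 2.1 kcal/mol.

B: And the next kind along, enthalpy?

A: Here the step shows a 33.0 kcal/mol barrier in enthalpy above the reactant at its lowest located minimum at ωB97M-V/def2-TZVP//B3LYP-D3(BJ)/def2-SVP in the gas phase. Going from electronic energy to enthalpy at B3LYP-D3(BJ)/def2-SVP in the gas phase lowers the barrier, counted from the reactant at its lowest located minimum, by 1.7 kcal/mol.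

B: Before we go on, what precisely is the free energy of activation?

A: It is the difference between the transition state and the reactant in the thermodynamic potential that governs a process at constant temperature and pressure, the quantity that enters the rate constant. In the harmonic treatment the step has a 31.6 kcal/mol barrier in free energy (harmonic, 1 atm) above the reactant at its lowest located minimum at ωB97M-V/def2-TZVP//B3LYP-D3(BJ)/def2-SVP in the gas phase. Going from electronic energy to free energy (harmonic, 1 atm) at B3LYP-D3(BJ)/def2-SVP in the gas phase lowers the barrier, counted from the reactant at its lowest located minimum, by 3.1 kcal/mol.

B: The low vibrational modes can be handled in another way. What does that treatment give?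

A: Taking the low modes after Grimme, the saddle point stands at a 31.9 kcal/mol barrier in free energy (low modes after Grimme, 1 atm) above the reactant at its lowest located minimum at ωB97M-V/def2-TZVP//B3LYP-D3(BJ)/def2-SVP in the gas phase. Going from electronic energy to free energy (low modes after Grimme, 1 atm) at B3LYP-D3(BJ)/def2-SVP in the gas phase lowers the barrier, counted from the reactant at its lowest located minimum, by 2.8 kcal/mol.

B: One choice remains, the standard state. Does a switch move either free energy?

A: For the harmonic treatment, the step has a 31.6 kcal/mol barrier in free energy (harmonic, 1 M) above the reactant at its lowest located minimum at ωB97M-V/def2-TZVP//B3LYP-D3(BJ)/def2-SVP in the gas phase. With the low modes after Grimme, the saddle point stands at a 31.9 kcal/mol barrier in free energy (low modes after Grimme, 1 M) above the reactant at its lowest located minimum at ωB97M-V/def2-TZVP//B3LYP-D3(BJ)/def2-SVP in the gas phase.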